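The question: how far along its path does the saddle point of this step lie, how does that go with the reaction energy, and does this step go with its class?

In the reaction as drawn, `COC[C:8]1=[C:3](C)[CH2:7][S:1](=O)(=O)[CH2:6]1>>COC[C:8]([C:3](C)=[CH2:7])=[CH2:6].O=[S:1]=O`, a methoxymethyl group sits on C8 and a methyl group on C3, the two carbons of the ring double bond. Each of these carbons has a methylene neighbour in the ring: C6 stands next to C8, and C7 next to C3. C6 and C7 carry two hydrogens each and no other group, and both are bonded to S1, which also bears two doubly bonded oxygens. The reactant `COC[C:8]1=[C:3](C)[CH2:7][S:1](=O)(=O)[CH2:6]1` therefore has a five-membered ring, made of C8, C3, C7, S1 and C6. The methoxymethyl group is joined to C8 through its own methylene carbon, which puts its ether oxygen one carbon away from the ring. Two products stand on the right of the arrow: the open-chain diene `C=C(C)C(=C)COC` and sulfur dioxide `O=S=O`.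

As drawn, from left to right, this step is a cheletropic loss of sulfur dioxide from a 3-sulfolene to a diene.

The answer starts from what the two sides of the arrow demand. C7-S1 breaks and C6-S1 breaks, so the ring opens and S1 leaves the carbon skeleton with both of its oxygens. These are the two bonds that are lost, and no bond forms between atoms that were apart in the reactant. The four carbons C7, C3, C8 and C6 stay linked as a chain on both sides of the arrow, and what changes along that chain is bond order. C7-C3 rises to a double bond, C8-C6 rises to a double bond, and C3-C8 drops to a single bond. The double bond of the ring, drawn between the two substituted carbons, is thereby replaced by two double bonds at the ends of the chain. In the diene, C6 and C7 are the two methylene ends, while C8 and C3 are the inner carbons. The methoxymethyl group stays on C8 and the methyl group stays on C3, so the two groups sit on neighbouring inner carbons. No bond within either group stands among those that change.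

A bond's progress is the share made of its change in Wiberg bond order from end to end of the path; the energies, electronic, in the gas phase, at B3LYP-D3(BJ)/def2-SVP, count from the minimum at the reactant end of the path.

21.9 kcal/mol is the barrier, +4.2 kcal/mol the reaction energy.

The saddle point has C7-S1 at 2.20 Å (bond order 0.41) and C6-S1 at 2.41 Å (bond order 0.30).

The 408 steps of its class, computed alike, have a median of 54% for how far the two breaking bonds have come at the saddle point, and eight of ten lie between 50% and 58%; here it is 55% on the mean: this step lies inside that span.

Halved at the median of their reaction energies, +1.1 kcal/mol, these steps show a median of 54% at the saddle points of the half with the lower reaction energies and of 55% in the other half: within a point of each other: in this class the two halves do not part; this step is of the half with the higher reaction energies.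

Three classes computed alike, in the order of their median reaction energies, each with that median and with the median of how far the bonds have come at its saddle points: an allylboration of an aldehyde, 67 steps: -36.4 kcal/mol, 38%; a 6 pi electrocyclic ring closure, 174 steps: -22.7 kcal/mol, 40%; this step's class, 408 steps: +1.1 kcal/mol, 54%.

Eight of ten or more of the steps of this step's class keep within 4 points of its median; allow for as much on a next step of the class. B3LYP-D3(BJ)/def2-SVP puts this step's barrier too low: on the same geometries ωB97M-V/def2-TZVP gives 36.1 kcal/mol. For steps of this kind ωB97M-V/def2-TZVP puts the reaction energy about 13 kcal/mol higher than B3LYP-D3(BJ)/def2-SVP does, which would make it about +17 kcal/mol for this step. At ωB97M-V/def2-TZVP the median reaction energy for this step's class would be about +14 kcal/mol in place of +1.1 kcal/mol.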